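The bonds to look for in `C/[N:1]=[C:4](\c1ccc(C#N)cc1)[O:2][c:9]1ccccc1>>C[N:1]([C:4](c1ccc(C#N)cc1)=[O:2])[c:9]1ccccc1` are C9-N1, which has to be made, and C9-O2, which has to be broken. As drawn, from left to right, this step is a Chapman rearrangement.

The starting molecule is an aryl imidate. Its carbon C4 carries a double bond to N1, a single bond to O2, and a benzene ring with a cyano group in the para position. N1 carries a methyl group as its other substituent. O2 links C4 to C9, and C9 is one carbon of an unsubstituted phenyl ring. Across the C4-N1 double bond as drawn, the methyl group on N1 stands opposite O2 and on the same side as the cyanophenyl ring.

Read along the chain, C9, O2, C4 and N1 are joined in that order, and the new bond C9-N1 joins the two ends of this chain. The phenyl ring therefore changes its point of attachment from O2 to N1, through its carbon C9. Two further bonds change in order: O2-C4 rises to a double bond, and C4-N1 drops to a single bond. The methyl group, the cyano group and the bonds inside both rings stay as drawn.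

The product is a tertiary amide. New in it are the C9-N1 bond, which gives N1 three carbon neighbours, and the carbonyl group at C4, where O2 is now bound to C4 alone.

Gas phase, electronic energies, barriers from the reactant at its lowest located minimum; the geometries come from B3LYP-D3(BJ)/def2-SVP. This step's barrier is 40.5 kcal/mol at B3LYP-D3(BJ)/def2-SVP and 40.5 kcal/mol at B3LYP-D3(BJ)/def2-TZVP: it moves by 0.0 kcal/mol. That move has a median of -0.5 kcal/mol in its class (117 steps computed alike) and runs from -1.8 kcal/mol to +0.1 kcal/mol in eight of ten: this step lies inside that span. A small median move, -0.5 kcal/mol: what counts on a next step of this class computed alike is the allowance, 1.3 kcal/mol around the barrier at B3LYP-D3(BJ)/def2-SVP with the median added: it held in eight of ten or more of these steps. This step's own sum, 40.0 kcal/mol, misses its barrier at B3LYP-D3(BJ)/def2-TZVP by 0.5 kcal/mol: within the allowance; with nothing added the two barriers lie 0.0 kcal/mol apart; this step is itself among the 117 steps counted.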